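Two partners meet in this step: the dipole `[CH:5]#[N+:7][NH-:9]` and a terminal alkyne. In the dimethoxyboryl member the alkyne is `[CH:4]#[C:3]B(OC)OC`, and in the 4-nitrophenyl member it is `[CH:4]#[C:3]c1ccc([N+](=O)[O-])cc1`. The dipole is the same in both. Its carbon end is C5, its central nitrogen is N7, and its terminal nitrogen is N9, which carries one hydrogen. The alkyne has C3 as its inner carbon and C4 as its terminal carbon. Two bonds form, C5-C4 and N9-C3. The change sits directly on C3, an atom that gains a bond. In one member boron is attached to C3. In the other member a carbon of the benzene ring is attached to C3, and the nitro group stands opposite it on that ring.

From the structures, the forecaster reasoned that the nitro group should reach the triple bond only through the ring. It expected the ring to spread the alkyne's empty orbital over both alkyne carbons, with the bigger share on C4. It also expected the conjugation of that alkyne and a tighter complex with the dipole to add to the barrier. The forecaster pictured the boron of the other member as a vacant orbital right at the carbon that N9 would attack. It expected less conjugation to be lost there and a weaker complex. The forecaster concluded that the dimethoxyboryl member would have the lower barrier and guessed a size for the gap.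

The level is ωB97M-V/def2-TZVP//B3LYP-D3(BJ)/def2-SVP in the gas phase and the energies are given in electronic energy, unless something else is named; a barrier is counted from the complex of the two partners. The blind forecast that the dimethoxyboryl member would have the lower barrier holds: the barrier in electronic energy above the complex of the two partners at ωB97M-V/def2-TZVP//B3LYP-D3(BJ)/def2-SVP in the gas phase for the dimethoxyboryl member, 9.7 kcal/mol, is lower than that for the 4-nitrophenyl member, 11.4 kcal/mol. On the size of the margin, the blind forecast of 2.5 kcal/mol for the gap by which the dimethoxyboryl member would lie below the other, both barriers taken in electronic energy above the complex of the two partners at ωB97M-V/def2-TZVP//B3LYP-D3(BJ)/def2-SVP in the gas phase, came out 0.8 kcal/mol too large, which counts as a hit. Read from one member to the other, the barrier in electronic energy above the complex of the two partners at ωB97M-V/def2-TZVP//B3LYP-D3(BJ)/def2-SVP in the gas phase of the dimethoxyboryl member lies 1.7 kcal/mol below that of the 4-nitrophenyl member.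

Each transition state holds the reacting atoms C3, C4, C5, N7 and N9 in a ring of five. The two bonds to ask about are N9-C3, at the carbon that bears the varied group, and C5-C4, at its neighbour. The charges are IAO charges and the bond orders are of Wiberg's kind, in the IAO basis, at B3LYP-D3(BJ)/def2-SVP. The transition state is early in both members. The two members are about the same in the share of its change in bond order that C5-C4 has made, the share of its change in bond order that N9-C3 has made, the charge on C5, the charge on N9 and the charge on C4, all at the transition state. That leaves C3, the atom that bears the group. The charge on C3 at the transition state of the 4-nitrophenyl member, -0.03 e, is more positive than that at the transition state of the dimethoxyboryl member, -0.14 e.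

The step ends in `COB(OC)c1ccn[nH]1` for the dimethoxyboryl member and in `O=[N+]([O-])c1ccc(-c2ccn[nH]2)cc1` for the 4-nitrophenyl member. For these two ends of the path, the reaction energy in electronic energy between the minima at the two ends of the path at ωB97M-V/def2-TZVP//B3LYP-D3(BJ)/def2-SVP in the gas phase for the 4-nitrophenyl member, -107.8 kcal/mol, is lower than that for the dimethoxyboryl member, -104.5 kcal/mol. A second pair of barriers closes the comparison. The dimethoxyboryl member has an 8.1 kcal/mol barrier in electronic energy above the complex of the two partners at B3LYP-D3(BJ)/def2-SVP in the gas phase for the dimethoxyboryl member. The 4-nitrophenyl member has a 9.5 kcal/mol barrier in electronic energy above the complex of the two partners at B3LYP-D3(BJ)/def2-SVP in the gas phase for the 4-nitrophenyl member.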